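I begin with the structures: `Fc1c(F)c(F)[c:9]([C:5](=[O:4])[N-:6][Br:8])c(F)c1F>>Fc1c(F)c(F)[c:9]([N:6]=[C:5]=[O:4])c(F)c1F.[Br-:8]`. The forecaster reasoned that the ring moving from C5 to N6 would matter most. As drawn, from left to right, this step is a Hofmann rearrangement of an N-haloamide anion to an isocyanate and a halide ion.

I read the left side. C5 has a double bond to O4, a bond to N6 and a bond to C9. N6 carries Br8 and the formal negative charge. The ring is six-membered and bears five fluorines. Now the right side. C9 sits on N6, C5 stands between N6 and O4 with a double bond to each, and bromide is free. So I have three bonds to track. C9-C5 breaks. C9-N6 forms. N6-Br8 breaks. I fix those and return to the reasoning.

The forecaster reasoned that so electron-poor a ring would be a reluctant nucleophile toward nitrogen. That should slow the migration and raise the barrier. The forecaster argued that an anion with an excellent leaving group would pull the other way. The forecaster inferred a barrier from those two opposing pulls. C9 was expected to bridge C5 and N6 roughly midway. It expected C9-N6 to be shorter than a purely early saddle point would give, because a poor migrating group should demand real bond formation. It expected N6-Br8 to be stretched a good deal, since bromide loss should be advanced. The forecaster concluded that advanced bromide loss and a partly formed C9-N6 would balance at a central saddle point.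

I leave the forecast there and go to the calculation, one bond at a time. It locates a saddle point with a single imaginary frequency of 512i cm-1.

I begin with the new bond to nitrogen. The optimised structures give C9-N6 measuring 1.37 Å at the product end of the path. Next to that I put C9-N6 measuring 1.85 Å at the transition state. The forecast of 2.05 Å for C9-N6 was 0.20 Å too long.

Now the bond to bromine. I start from N6-Br8 measuring 1.94 Å at the reactant end of the path. The saddle point has N6-Br8 measuring 2.54 Å at the transition state. The forecast of 2.35 Å for N6-Br8 was 0.19 Å too short.

The carbon-carbon bond is the third one I committed to. It runs from C9-C5 measuring 1.53 Å at the reactant end of the path to C9-C5 measuring 1.63 Å at the transition state.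

Lengths alone leave me short, so I turn to bond orders. By bond order is meant the Wiberg bond order in the IAO basis, by charge the IAO charge, at B3LYP-D3(BJ)/ma-def2-SVP (with p functions on hydrogen). The saddle point has C9-N6 with a bond order of 0.41 at the transition state, C9-C5 with a bond order of 0.62 and N6-Br8 with a bond order of 0.33. Around C5 I also find C5-N6 with a bond order of 1.62 and O4-C5 with a bond order of 1.64.

How far has each bond come? C9-N6 has made 36% of its change in bond order. C9-C5 has made 30% of its change in bond order. N6-Br8 has made 65% of its change in bond order. The three forming and breaking bonds have made 44% of their change in bond order on average. The blind forecast that the transition state would be central holds: the saddle point is central.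

I want the sequence too. At the transition state, N6-Br8 is further along than C9-N6. At the transition state, C9-C5 is less advanced than N6-Br8. Along the path the bonds change in one stage, and the saddle point has a synchronicity of 0.76 at the transition state.

What does the motion over the saddle look like? C9-N6 makes up 52% of the stretching of the three forming and breaking bonds in the imaginary mode. N6-Br8 makes up 40% of the stretching of the three forming and breaking bonds in the imaginary mode. C9-C5 makes up 8% of the stretching of the three forming and breaking bonds in the imaginary mode.

Then the charges, each atom beside itself. For the departing atom I set -0.06 e on Br8 at the reactant end of the path next to -0.68 e on Br8 at the transition state. The nitrogen gives -0.57 e on N6 at the reactant end of the path next to -0.34 e on N6 at the transition state.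

Only the energies remain. Energies are given in electronic energy at ωB97M-V/def2-TZVP//B3LYP-D3(BJ)/ma-def2-SVP (with p functions on hydrogen) in a conductor-like polarizable continuum model of water, unless something else is named, and a barrier is counted from the minimum at the reactant end of the path; the geometries were optimised in that medium too. For the whole step the calculation has a reaction energy in electronic energy between the minima at the two ends of the path at ωB97M-V/def2-TZVP//B3LYP-D3(BJ)/ma-def2-SVP (with p functions on hydrogen) in a conductor-like polarizable continuum model of water that comes to -36.8 kcal/mol. The climb comes out as a barrier of 22.4 kcal/mol in electronic energy above the minimum at the reactant end of the path at ωB97M-V/def2-TZVP//B3LYP-D3(BJ)/ma-def2-SVP (with p functions on hydrogen) in a conductor-like polarizable continuum model of water. The blind forecast of 22.0 kcal/mol for the barrier in electronic energy above the minimum at the reactant end of the path at ωB97M-V/def2-TZVP//B3LYP-D3(BJ)/ma-def2-SVP (with p functions on hydrogen) in a conductor-like polarizable continuum model of water was 0.4 kcal/mol too low, which counts as a hit.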